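`COc1ccc(-n2nc(C)c3c2CC(C)(C)C[C:2]3=[O:4])cc1.[IrH+:3]<-1<-2<-3<-45(<-[NH2:5]CC[N:7]5S(C)(=O)=O)<-[c]5(C)[c]1(C)[c-]2([c]4([c]53C)C)C`

The organic partner is a ketone, its carbonyl carbon C2 bonded to O4 and set in a six-membered ring fused to a pyrazole; one pyrazole nitrogen carries a methoxyphenyl group, and one carbon of the six-membered ring carries two methyl groups. The ketone is bound to an iridium hydride, with H3 on Ir3 and H5 on N5: `COc1ccc(-n2nc(C)c3c2CC(C)(C)C[C:2]3=[O:4])cc1.[IrH+:3]<-1<-2<-3<-45(<-[NH2:5]CC[N:7]5S(C)(=O)=O)<-[c]5(C)[c]1(C)[c-]2([c]4([c]53C)C)C>>COc1ccc(-n2nc(C)c3c2CC(C)(C)C[C@@H:2]3[OH:4])cc1.[Ir+:3]<-1<-2<-3<-45(<-[c]6([c-]1([c]2([c]3(C)[c]64C)C)C)C)[N:7](CC[NH:5]5)S(C)(=O)=O`. What happens here is a transfer of two hydrogens, one from iridium and one from nitrogen, to a carbonyl group. The ligands on Ir3 at the start include pentamethylcyclopentadienyl and a mesylated ethylenediamine. N5 and N7, linked by a chain of two carbons, both sit on Ir3, and the sulfonyl group lies on N7. As drawn, C2-H3 and O4-H5 form while Ir3-H3 and N5-H5 break. The origin of both energies and geometries is the neural network potential OrbMol v2. The charges drawn on the metal and on its ring cancel, and the complex is neutral. The two molecules lie together as a single complex at the start and at the end.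

The forecaster saw the structures, the type of step, the method and a remark on the start, and no number. The forecaster began with the ketone and judged C2 a poor acceptor of hydride, as the electron-rich pyrazole pushed density from its nitrogen through the ring into O4, much in the manner of a vinylogous amide, and reduction would also give up conjugation; the barrier ought to exceed that of a simple aryl ketone. The metal seemed to offset part of this, for the electron-rich ring ligand made the Ir3-H3 bond quite hydridic and the mesyl group on N7 made the proton on N5 more acidic, although N5 itself carried no sulfonyl group. The forecaster pictured a concerted but asynchronous transfer, the hydride moving first while O4 already held a hydrogen bond to H5, and took that contact to be present in the starting minimum, which made the start a pre-organised complex. Attraction between the aromatic ring and the ring ligand seemed likely to help at the transition state, while the two methyl groups lay too remote to count for much. The product was read as an amido complex short of electrons, helped by donation from N5 and by a hydrogen bond from the alcohol back to N5, yet the loss of the metal hydride and of the conjugation still left the step uphill. The forecaster reasoned that an uphill step pointed to a somewhat late saddle point, with the hydride only partly transferred.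

OrbMol v2 was fitted to ωB97M-V/def2-TZVPD; a small network trained at that level on similar steps corrected the electronic energies. Zero-point energy is missing from the electronic energies, and a hydrogen moves in this step. The scale is gas-phase electronic energy, from the starting minimum. The step passes through a saddle point 26.8 kcal/mol above the start. The barrier counts from one conformer and arrangement of the partners, and a lower one is not ruled out. For the barrier the forecast came to 13.0 kcal/mol, 13.8 kcal/mol too low. Counted from the start, the final form is 9.9 kcal/mol higher. That leaves 16.9 kcal/mol for the reverse step. The guess for the end minus the start, 7.0 kcal/mol, turned out 2.9 kcal/mol too low.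

Where does the hydride stand along its path? At the transition state the hydride lies nearer to carbon than to the metal but still bridges both, and the proton is on the move. C2-H3 is 1.26 Å at the top of the barrier and 1.10 Å in the final form. The forecast of 1.50 Å for C2-H3 at the saddle point was 0.24 Å too long. Ir3-H3 runs from 1.58 Å in the starting form to 1.86 Å at the top of the barrier. The guess for Ir3-H3 at the saddle point, 1.74 Å, turned out 0.12 Å too short. And the proton? N5-H5 is 1.02 Å in the starting form and 1.20 Å at the top of the barrier, and O4-H5 is 0.98 Å in the final form. The saddle-point length of O4-H5 is left out, as the method fixes it less well. The angle Ir3-H3-C2 measures 154° at the top of the barrier, and at the top of the barrier the angle N5-H5-O4 comes to 167°. What happens to the carbonyl group? O4-C2 passes from 1.23 Å through 1.33 Å at the top of the barrier to 1.42 Å. How do the two nitrogens on the metal respond? Ir3-N5 goes from 2.15 Å in the starting form to 2.09 Å at the top of the barrier and to 1.99 Å in the final form. Ir3-N7 passes from 2.14 Å in the starting form to 2.09 Å at the top of the barrier and to 2.01 Å in the final form. In the arrangement computed, the aromatic ring on C2 faces the ring ligand of Ir3. The other steps of the cycle were not computed.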